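Let us put the step on the board: `C[CH:2]([OH:3])[CH:1](N)O>>N[CH2:1]O.C[CH:2]=[O:3]`.

The forecaster thought of a concerted fragmentation running through one ring of four atoms, O3, H3, C1 and C2. We can read the changes off the drawing: O3-H3 breaks, C1-C2 breaks, C1-H3 forms, and C2-O3 rises to a double bond. C1 leaves with its amino and hydroxyl groups as `NCO`, and C2 and O3 leave with the methyl group as `CC=O`.

The forecaster judged such a hydrogen transfer to be poorly set up. It reasoned that H3 would have to travel between two atoms held close together, along a line forced away from straight, and that the orbital overlap would be weak. The forecaster judged the electronic bookkeeping unfavourable as well. It argued that the electron pair of O3-H3 should become the new pi bond at C2, so that H3 would reach C1 essentially as a proton. The electron pair of C1-C2 would then have to collect on C1 to receive it. The forecaster mistakenly thought that the inductive pull of the amino and hydroxyl groups would make a carbanion-like centre on C1 less comfortable, though such a pull in fact stabilises a carbanion. On all of this the forecaster reasoned toward a figure for the barrier. It pictured C1-C2 as stretched at the saddle point and O3-H3 as lengthened with H3 on its way to C1. The forecaster concluded that breaking and forming should stand at like progress and that the transition state should be central.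

Now we leave the drawing and go to the calculation. Energies are given in electronic energy at ωB97M-V/def2-TZVP//B3LYP-D3(BJ)/def2-SVP in the gas phase, unless something else is named, and a barrier is counted from the minimum at the reactant end of the path. We begin with the height of the climb. On the geometries optimised at B3LYP-D3(BJ)/def2-SVP, the saddle point's and those of the minima on both sides, the barrier in electronic energy above the minimum at the reactant end of the path in the gas phase comes to 93.4 kcal/mol at B3LYP-D3(BJ)/def2-SVP, 96.6 kcal/mol at M06-2X/def2-TZVP and 96.2 kcal/mol at ωB97M-V/def2-TZVP. The blind forecast of 62.0 kcal/mol for the barrier in electronic energy above the minimum at the reactant end of the path at ωB97M-V/def2-TZVP//B3LYP-D3(BJ)/def2-SVP in the gas phase lies 34.2 kcal/mol under the calculated value. For the overall balance of the step, we note a reaction energy of 12.8 kcal/mol in electronic energy between the minima at the two ends of the path at ωB97M-V/def2-TZVP//B3LYP-D3(BJ)/def2-SVP in the gas phase.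

We take the geometry at the hydrogen. The optimised structures have O3-H3 measuring 0.96 Å at the reactant end of the path and O3-H3 measuring 1.30 Å at the transition state. The forecast of 1.25 Å for O3-H3 is 0.05 Å shorter than the calculated value and counts as a hit. Next comes the backbone, where the calculation has C1-C2 measuring 1.53 Å at the reactant end of the path and C1-C2 measuring 2.04 Å at the transition state. The forecast of 2.05 Å for C1-C2 is 0.01 Å longer than the calculated value and counts as a hit. On the carbon side of the transfer, the computed path has C1-H3 measuring 1.43 Å and C1-H3 measuring 1.11 Å at the product end of the path.

The motion across the top of the climb carries a single imaginary frequency of 2005i cm-1. We ask which atoms carry that motion. Of the stretching of the three forming and breaking bonds in the imaginary mode, C1-H3 makes up 56%, and of the stretching of the three forming and breaking bonds in the imaginary mode, O3-H3 makes up 44%. Of the stretching of the three forming and breaking bonds in the imaginary mode, C1-C2 makes up 0%.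

How far has each bond come? The charges are IAO charges and the bond orders are of Wiberg's kind, in the IAO basis, at B3LYP-D3(BJ)/def2-SVP. In those terms the calculation credits the ring with a bond order of 0.23 for C1-H3 at the transition state, a bond order of 0.27 for O3-H3 and a bond order of 0.38 for C1-C2. Beside them stands a bond order of 1.10 for C2-O3. Counted as progress along each bond's change, O3-H3 has made 69% of its change in bond order, and C1-C2 has made 60% of its change in bond order. C1-H3 has made 24% of its change in bond order. By this measure breaking runs ahead of forming, against the forecaster's guess of like progress. On average the three forming and breaking bonds stand at 51% of their change in bond order. The path has a single stage. Concerning where the saddle point stands, the blind forecast that the transition state would be central holds: the saddle point is central.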